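The forecaster had the structures, the bonds that change and the question to answer, and it had no number of the calculation. The reaction as drawn is `C=CC[N+:1](=[CH2:3])[O-:4].CC(C)(C)[C:5]#[CH:7]>>C=CC[N:1]1[CH2:3][CH:7]=[C:5](C(C)(C)C)[O:4]1`.

As drawn, from left to right, this step is a 1,3-dipolar cycloaddition of a nitrone to an alkyne.

Partner A is `C=CC[N+:1](=[CH2:3])[O-:4]`, which bears N1, C3 and O4, and partner B is `[CH:7]#[C:5]C(C)(C)C`, which bears C5 and C7.

What can be read off the drawing? N1 carries the allyl group, a formal positive charge and a double bond to C3. O4 stands on N1 with a formal negative charge. C3 is an unsubstituted methylene end. C7 is the terminal alkyne carbon with its hydrogen, and C5 carries the tert-butyl group. Two bonds form, C3-C7 and O4-C5, while C3-N1 drops to a single bond and C5-C7 drops from a triple to a double bond. A five-membered ring closes, made of N1, C3, C7, C5 and O4.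

What should the climb cost? The forecaster reasoned that the addition would not be strongly polarized, since neither partner carried an activating group. It reasoned that counting from the bound complex would add the energy lost in breaking up that association.

What should the transition state look like? The forecaster expected both new bonds to be still long there. It reasoned that the tert-butyl group would slow approach at C5. That should leave O4-C5 the longer of the two. The forecaster concluded that the transition state would be early, since both forming bonds should still be distant from their final lengths and the alkyne should be only slightly bent.

Now the calculation takes over, one question at a time. How high is the climb? Unless something else is named, barriers are counted from the complex of the two partners and given in electronic energy, in the gas phase, at ωB97M-V/def2-TZVP//B3LYP-D3(BJ)/def2-SVP. Two barriers come out of the calculation. One is a barrier of 5.8 kcal/mol at B3LYP-D3(BJ)/def2-SVP in the gas phase, in electronic energy, above the separated molecules. The other is a barrier of 16.9 kcal/mol at ωB97M-V/def2-TZVP//B3LYP-D3(BJ)/def2-SVP in the gas phase, in electronic energy, above the complex of the two partners. The blind forecast of 15.5 kcal/mol for the barrier in electronic energy above the complex of the two partners at ωB97M-V/def2-TZVP//B3LYP-D3(BJ)/def2-SVP in the gas phase turned out 1.4 kcal/mol too low, which counts as a hit.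

What does the whole step come to in energy? The computed answer is a -47.9 kcal/mol reaction energy at ωB97M-V/def2-TZVP//B3LYP-D3(BJ)/def2-SVP in the gas phase, in electronic energy, between the minima at the two ends of the path.

What does it cost to bend the two partners into the shape of the saddle point? The electronic distortion energy of partner B at B3LYP-D3(BJ)/def2-SVP in the gas phase, 10.0 kcal/mol, is smaller than that of partner A, 12.1 kcal/mol. Once so shaped, they meet with an electronic interaction energy of -16.4 kcal/mol between the two distorted partners at the transition state at B3LYP-D3(BJ)/def2-SVP in the gas phase.

How does the path run? The path runs in one stage.

Where do the forming bonds stand at the saddle point? The optimised structure has a C3-C7 distance of 2.17 Å at the transition state, with a C3-C7 distance of 1.51 Å at the product end of the path. The blind forecast of 2.20 Å for C3-C7 at the transition state turned out 0.03 Å too long, which counts as a hit.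

The second new bond comes next, with an O4-C5 distance of 2.25 Å and an O4-C5 distance of 1.37 Å at the product end of the path. The blind forecast of 2.35 Å for O4-C5 at the transition state turned out 0.10 Å too long, which counts as a hit.

How far has the bonding gone? Charges are IAO charges and bond orders are Wiberg bond orders in the IAO basis, at B3LYP-D3(BJ)/def2-SVP. The bond order of C3-C7 at the transition state, 0.35, is larger than that of O4-C5, 0.26. The bonds already present in the partners stand at a C3-N1 bond order of 1.40 at the transition state, a C7-C5 bond order of 2.52 and an N1-O4 bond order of 1.23. C3-C7 has made 35% of its change in bond order, and O4-C5 has made 25% of its change in bond order. On average the two forming bonds stand at 30% of their change in bond order, with a synchronicity of 0.84 at the transition state. The blind forecast that the transition state would be early holds: the transition state is early.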